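At the reactant end of the path the two molecules are still whole and separate. One is `CC(=O)[C:2]#[N+:5][O-:3]`, in which an acetyl group sits on C2, C2 is drawn with a triple bond to N5, and N5 carries a formal positive charge beside the formal negative charge on O3. The other is `CC(=O)N[CH:1]=[CH2:7]`, an alkene whose carbon C1 bears the acetamido nitrogen and whose methylene end is C7. The product, `CC(=O)N[C@@H:1]1[C:2](C(C)=O)=[N:5][O:3][CH2:7]1`, holds all five labelled atoms in one ring.

Reading the drawn structures against each other fixes what has to happen. C2-C1 forms, and O3-C7 forms. C2-N5 drops to a double bond, and C1-C7 drops to a single bond. The reacting atoms form a ring of five atoms at the transition state. In the product ring C1 still carries the acetamido group, C2 the acetyl group, and C7 is bonded to O3.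

The drawings leave several things open. How high does the energy stand where the two new contacts are still long? Where on the path does the transition state lie? How far has each of the two new bonds come at a given point? How high is the barrier, and what does a second level of theory make of it?

Two conventions are needed for what comes next. On energies, barriers are counted from the complex of the two partners; unless something else is named they are given in electronic energy, in the gas phase, at B3LYP-D3(BJ)/def2-SVP. On the bonds, bond orders are Wiberg bond orders in the IAO basis.

The place to look at the start is the pair of gaps, from C2 across to C1 and from O3 across to C7. In the calculation, 1% into the stretch of the path in which the bonds change, the electronic energy at B3LYP-D3(BJ)/def2-SVP in the gas phase stands at 11.8 kcal/mol above the complex of the two partners; C2-C1 is 2.58 Å long (bond order 0.05), O3-C7 is 2.58 Å long (0.05).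

The next thing to ask is where the top of the profile stands. Along the computed path, the transition state comes at 39% of the stretch of the path in which the bonds change. By the bond changes themselves, judged by how far the bond changes have come, the transition state is early. As to the form of the profile, the path has a single stage.

Beyond the saddle point the same two contacts are again what to watch, now with attention to their bond orders as well as their lengths. At that place on the computed path, 49% into the stretch of the path in which the bonds change, the electronic energy at B3LYP-D3(BJ)/def2-SVP in the gas phase stands at 19.5 kcal/mol above the complex of the two partners; C2-C1 is 2.06 Å long (bond order 0.48), O3-C7 is 2.13 Å long (0.39). Each new bond also has a mark of its own on the path: C2-C1 is half changed at 49% of the stretch of the path in which the bonds change, and O3-C7 is half changed at 55% of that stretch.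

What remains is the height of the barrier itself. The geometry level yields a 20.8 kcal/mol barrier in electronic energy above the complex of the two partners at B3LYP-D3(BJ)/def2-SVP in the gas phase. A single-point energy on the same geometries gives a 23.5 kcal/mol barrier in electronic energy above the complex of the two partners at ωB97M-V/def2-TZVP//B3LYP-D3(BJ)/def2-SVP in the gas phase.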